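Student: In this step between an alpha-oxoketene and an alkyne, which bonds change, and what is the reaction energy?

Tutor: Start with the groups in the drawing, `C[C:9](=[O:1])[C:7](C(F)(F)F)=[C:5]=[O:4].C[C:8]#[CH:2]>>C[c:9]1[o:1][cH:2][c:8](C)[c:5](=[O:4])[c:7]1C(F)(F)F`. A trifluoromethyl group sits on C7, next to the ketene carbon C5, and a methyl group sits on C9, the ketone carbon that carries O1. The step drawn here, read from left to right, is a [4+2] cycloaddition of an alpha-oxoketene with an alkyne to a 4H-pyran-4-one.

The first molecule, `C[C:9](=[O:1])[C:7](=[C:5]=[O:4])C(F)(F)F`, holds a ketone and a ketene that share C7. The second, `[CH:2]#[C:8]C`, is a terminal alkyne: C8 bears a methyl group and C2 bears one hydrogen. The product, `Cc1occ(C)c(=O)c1C(F)(F)F`, is a single molecule with a six-membered ring.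

Two bonds are new on the product side: O1-C2 joins the ketone oxygen to the terminal carbon of the alkyne, and C5-C8 joins the ketene carbon to its inner carbon. No pair of atoms loses its bond entirely; what goes is multiple-bond order. O1-C9 drops to a single bond, C7-C5 drops to a single bond, and C9-C7 rises to a double bond. C2-C8, a triple bond in the alkyne, stands as a double bond in the ring.

The class is one in which two molecules become one; the two reaction energies told here are taken between the separate, relaxed molecules of the two sides, as the product side's energy less the reactant side's; everything here is at B3LYP-D3(BJ)/def2-SVP in the gas phase, the geometries and harmonic frequencies too. This step's reaction energy is -61.8 kcal/mol in electronic energy and -56.2 kcal/mol with zero-point energy: a correction of +5.6 kcal/mol. The correction is a change in zero-point energy, the energy that every vibration keeps even at absolute zero: two molecules end as one, so free motion has turned into further vibrations, and the product side holds more zero-point energy. Class aside, over 22,029 computed steps in which two molecules become one, none larger than 28 non-hydrogen atoms, +4.5 kcal/mol is the median correction, and from +3.4 kcal/mol to +5.6 kcal/mol lie four in five; where no class is known, add 4.5 kcal/mol to the electronic reaction energy and keep a margin of 1.1 kcal/mol. That margin comes from the classes counted, most of them cycloadditions, and holds less often outside them. Within the class, over 277 counted steps, the correction has its median at +5.6 kcal/mol; +5.1 kcal/mol to +6.2 kcal/mol holds four of five; the step told here stands inside that range. On a further step of the class the estimate of the reaction energy with zero-point energy is its electronic reaction energy plus 5.6 kcal/mol, give or take 0.6 kcal/mol, as far as that range reaches from the median; such a margin covers the correction alone and says nothing of how accurate either reaction energy is. Here the rule by the count of molecules yields -57.3 kcal/mol and the calculation -56.2 kcal/mol: a gap of 1.1 kcal/mol, inside that rule's margin of 1.1 kcal/mol. With the class's median, -61.8 kcal/mol plus 5.6 kcal/mol, the estimate for this step, -56.2 kcal/mol, meets the computed value to the tenth; of the two the class's rule lands nearer.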